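Look first at what sits on the atoms that have to react. The three-atom unit `[CH:7]#[N+:1][NH-:2]` has C7 at one end, carrying one hydrogen, and N2 at the other end, also carrying one hydrogen. N1 stands in the middle with a formal plus charge and no hydrogen, and N2 carries the formal minus charge. The alkene `C[C:9](C)=[CH:3]C1CC1` has two differently dressed ends: C9 carries two methyl groups and no hydrogen, while C3 carries one hydrogen and a cyclopropyl group. The cyclopropyl ring is drawn intact on both sides of the reaction.

That gives two ends on one partner and two ends on the other, so there are two ways to join them. On the methyl-bearing carbon at carbon path, C7-C9 forms and N2-C3 forms: `[CH:7]#[N+:1][NH-:2].C[C:9](C)=[CH:3]C1CC1>>C[C:9]1(C)[CH:7]=[N:1][NH:2][C@@H:3]1C1CC1`. The product `C[C:9]1(C)[CH:7]=[N:1][NH:2][C@@H:3]1C1CC1` has C9 with its two methyl groups next to C7, and C3 with its cyclopropyl group next to N2. On the methyl-bearing carbon at nitrogen path, C7-C3 forms and N2-C9 forms: `[CH:7]#[N+:1][NH-:2].C[C:9](C)=[CH:3]C1CC1>>C[C:9]1(C)[NH:2][N:1]=[CH:7][C@@H:3]1C1CC1`. The product `C[C:9]1(C)[NH:2][N:1]=[CH:7][C@@H:3]1C1CC1` has C9 with its two methyl groups next to N2, and C3 with its cyclopropyl group next to C7. Either way two bonds form, and a ring of five atoms closes, made of C3, C9, C7, N1 and N2. Either way the alkene bond between C3 and C9 drops to a single bond, and the triple bond C7-N1 ends as a double bond. Both products keep one hydrogen on N2 and one on C7.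

What would a forecaster make of the drawing alone? The forecaster reasoned that C7 was the more reactive end of the three-atom unit. It reasoned that this end would prefer the alkene carbon with fewer substituents. A bond from C7 to C9 should suffer from the two methyl groups on C9. N2 with its single hydrogen should reach C9 more easily. The forecaster judged that the electronic pushes of the methyl groups and of the cyclopropyl group would roughly cancel. The forecaster expected that the methyl-bearing carbon at nitrogen path would have the lower barrier, and it guessed a size for the gap.

For the energies, unless something else is named, an energy here is an electronic energy at ωB97M-V/def2-TZVP on geometries from B3LYP-D3(BJ)/def2-SVP in the gas phase and a barrier is counted from the separated molecules. As for the two barriers, the blind forecast that the methyl-bearing carbon at nitrogen path would have the lower barrier holds: the barrier in electronic energy above the separated molecules at ωB97M-V/def2-TZVP//B3LYP-D3(BJ)/def2-SVP in the gas phase on the methyl-bearing carbon at carbon path, 11.6 kcal/mol, is higher than that on the methyl-bearing carbon at nitrogen path, 10.3 kcal/mol. The blind forecast of 2.5 kcal/mol for the gap by which the methyl-bearing carbon at nitrogen path would lie below the other, both barriers taken in electronic energy above the separated molecules at ωB97M-V/def2-TZVP//B3LYP-D3(BJ)/def2-SVP in the gas phase, came out 1.2 kcal/mol too large, which counts as a hit.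

Next come the transition states. By bond order is meant the Wiberg bond order in the IAO basis, at B3LYP-D3(BJ)/def2-SVP. At each of them the reacting atoms form a ring of five atoms.

Take the pairing of C7 with C9 and C3 with N2. The optimised structure has 2.27 Å for C7-C9 and 2.47 Å for N2-C3 at the transition state of the methyl-bearing carbon at carbon path. In that structure C7-C9 stands at 27% of its change in bond order, and N2-C3 stands at 21% of its change in bond order.

Now take the pairing of C7 with C3 and C9 with N2. The saddle point carries 2.26 Å for C7-C3 and 2.48 Å for N2-C9 at the transition state of the methyl-bearing carbon at nitrogen path. There C7-C3 stands at 28% of its change in bond order, and N2-C9 stands at 20% of its change in bond order. Reading the two structures side by side, the transition state is early in both paths.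

Between the two saddle points, the barrier in electronic energy above the separated molecules at ωB97M-V/def2-TZVP//B3LYP-D3(BJ)/def2-SVP in the gas phase of the methyl-bearing carbon at carbon path lies 1.3 kcal/mol above that of the methyl-bearing carbon at nitrogen path. The methyl-bearing carbon at nitrogen path is favoured over the methyl-bearing carbon at carbon path, of the paths computed.

What of the two rings at the end of each path? For a chemist choosing between the two products, the reaction energy in electronic energy between the separate, relaxed molecules of the two sides at ωB97M-V/def2-TZVP//B3LYP-D3(BJ)/def2-SVP in the gas phase on the methyl-bearing carbon at nitrogen path, -68.4 kcal/mol, and that on the methyl-bearing carbon at carbon path, -67.6 kcal/mol, are about the same.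

The same two saddle points can be read once more, and the barrier in electronic energy above the separated molecules at B3LYP-D3(BJ)/def2-SVP in the gas phase on the methyl-bearing carbon at carbon path, 8.0 kcal/mol, is higher than that on the methyl-bearing carbon at nitrogen path, 6.9 kcal/mol.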